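`[CH:9]#[N+:3][CH2-:2].O=C(C(F)(F)F)[C:4]1=[CH:7]CCC1`

Two bonds have to be made in this step, C9-C7 and C2-C4, and the drawn reaction places them: `[CH:9]#[N+:3][CH2-:2].O=C(C(F)(F)F)[C:4]1=[CH:7]CCC1>>O=C(C(F)(F)F)[C@:4]12CCC[C@H:7]1[CH:9]=[N:3][CH2:2]2`. C7-C4, a double bond on the left of the arrow, drops to a single bond. The step drawn here, read from left to right, is a 1,3-dipolar cycloaddition of a nitrile ylide to an alkene.

Reading the partners atom by atom shows what has to be followed. In `[CH:9]#[N+:3][CH2-:2]` three heavy atoms form a chain: C9 carries one hydrogen and is bonded to N3, and N3 is bonded to the methylene carbon C2. The formal charges are positive on N3 and negative on C2. The second partner, `O=C(C(F)(F)F)[C:4]1=[CH:7]CCC1`, is built on a five-membered ring with one double bond in it. Of the two ring atoms of that double bond, C7 carries one hydrogen, and C4 carries a carbonyl group that in turn bears a trifluoromethyl group. C9 is to bond to C7 and C2 to C4, so the three-atom chain and the two alkene carbons close a new ring. The product, `O=C(C(F)(F)F)[C@:4]12CCC[C@H:7]1[CH:9]=[N:3][CH2:2]2`, holds two five-membered rings that share one bond. In it, C4 keeps its carbonyl group, C7 keeps its hydrogen, and C9 is doubly bonded to N3. What the drawing leaves open is the course of the path between these structures: its height, the place of the transition state on it, and the order in which the two new bonds appear.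

What follows is electronic energy at B3LYP-D3(BJ)/def2-SVP in the gas phase, with each barrier counted from the complex of the two partners, wherever nothing else is named. The charges are IAO charges and the bond orders are of Wiberg's kind, in the IAO basis.

Where on the path does the transition state lie? The transition state comes at 19% of the stretch of the path in which the bonds change. Judged by how far the bond changes have come at the transition state, 17% on average (under 40% early, over 60% late), the transition state is early; the per cent of the stretch says where it lies on the way, which is another measure. The optimised saddle point has the s-cis shape: the non-reacting carbonyl group on C4 has its oxygen on the same side of its bond to C4 as the double bond C7-C4. The path has a single stage. At the saddle point the distances to look at are those of the two new bonds, C9-C7 and C2-C4. 19% into the stretch of the path in which the bonds change, the electronic energy at B3LYP-D3(BJ)/def2-SVP in the gas phase stands at 2.5 kcal/mol above the complex of the two partners; C9-C7 is 2.28 Å long (bond order 0.28), C2-C4 is 2.86 Å long (0.10).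

How high is the barrier? The calculation finds a barrier that comes to 2.5 kcal/mol in electronic energy above the complex of the two partners at B3LYP-D3(BJ)/def2-SVP in the gas phase. Beside it stands a barrier that comes to 4.1 kcal/mol in electronic energy above the complex of the two partners at ωB97M-V/def2-TZVP//B3LYP-D3(BJ)/def2-SVP in the gas phase.

Do C9-C7 and C2-C4 change together, or one after the other? Along the path C2-C4 lags behind C9-C7. C9-C7 is half changed at 34% of the stretch of the path in which the bonds change, and C2-C4 is half changed at 64% of that stretch.

The same two bonds, C9-C7 and C2-C4, are the ones to look at once more near the close of that stretch. 99% into the stretch of the path in which the bonds change, the electronic energy at B3LYP-D3(BJ)/def2-SVP in the gas phase stands at 51.8 kcal/mol below the complex of the two partners; C9-C7 is 1.52 Å long (bond order 0.99), C2-C4 is 1.75 Å long (0.84). The path goes on beyond the point at 99% of that stretch: the energy there is still 8.8 kcal/mol above the minimum at the product end of the path. The calculation gives a reaction energy of -60.6 kcal/mol in electronic energy between the minima at the two ends of the path at B3LYP-D3(BJ)/def2-SVP in the gas phase. For steps of this kind the more reliable ωB97M-V/def2-TZVP puts the reaction energy about 8 kcal/mol lower than B3LYP-D3(BJ)/def2-SVP does, which would make it about -69 kcal/mol for this step.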